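The reactant `N/[N:1]=[C:4]1\N[CH:5]1[CH:8]=O` is a three-membered ring built from C4, C5 and a ring nitrogen that carries one hydrogen. C4 bears an exocyclic double bond to N1, and N1 in turn holds a terminal amino group. C5 carries one hydrogen and the formyl group, whose carbon is C8. In the product `N[N:1]([CH:8]=O)[C:4]1=[CH:5]N1` the formyl group sits on N1, the amino group is still attached there, and the ring is kept. The whole change, with labels, is `N/[N:1]=[C:4]1\N[CH:5]1[CH:8]=O>>N[N:1]([CH:8]=O)[C:4]1=[CH:5]N1`. Read off the drawings, C8-N1 forms and C5-C8 breaks. C5-C4 rises to a double bond inside the ring, and C4-N1 drops to a single bond. The formyl carbon thus moves from C5 to N1 across C4, and at the transition state the reacting atoms N1, C4, C5 and C8 form a ring of four atoms.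

From the structures alone, the forecaster reasoned that the lone pair on N1 could reach over to the carbonyl carbon C8 while C8 is still attached to C5. It reasoned that C5-C8 would let go only once the new link to nitrogen was largely in place, so C8-N1 was expected to change ahead of C5-C8. The path was therefore expected to show two stages, an addition followed by a release. The forecaster judged the product to be destabilised by a double bond inside so small a ring, and it thought that the new amide-like link would not make up for this. The transition state should then lie late on the path. The forecaster argued that a shift through a four-membered arrangement, combined with an unfavourable reaction energy, should cost a high barrier.

Two conventions are needed for following the path. For the bonds, by bond order is meant the Wiberg bond order in the IAO basis, by charge the IAO charge. For the energies, energies are given in electronic energy at B3LYP-D3(BJ)/def2-SVP in the gas phase, unless something else is named, and a barrier is counted from the minimum at the reactant end of the path.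

Where does the top of the path lie? In the calculation, the transition state comes at 42% of the stretch of the path in which the bonds change. The climb to that point comes out as a 72.6 kcal/mol barrier in electronic energy above the minimum at the reactant end of the path at B3LYP-D3(BJ)/def2-SVP in the gas phase. A single-point energy on the same geometries yields a 72.9 kcal/mol barrier in electronic energy above the minimum at the reactant end of the path at ωB97M-V/def2-TZVP//B3LYP-D3(BJ)/def2-SVP in the gas phase. On the height, the blind forecast of 38.0 kcal/mol for the barrier in electronic energy above the minimum at the reactant end of the path at B3LYP-D3(BJ)/def2-SVP in the gas phase was 34.6 kcal/mol too low. The blind forecast that the transition state would be late does not hold: judged by how far the bond changes have come, the transition state is central.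

The next thing to look at is the formyl carbon just beyond the top, where it stands between its old partner and its new one: 51% into the stretch of the path in which the bonds change, the electronic energy at B3LYP-D3(BJ)/def2-SVP in the gas phase stands at 69.8 kcal/mol above the minimum at the reactant end of the path; C8-N1 is 1.65 Å long (bond order 0.69), C5-C8 is 2.26 Å long (0.23). How the two bonds are spaced along the path is given by their midpoints. The computed path shows that C8-N1 is half changed at 44% of the stretch of the path in which the bonds change, and that C5-C8 is half changed at 37% of that stretch. As to the sequence, the blind forecast that C8-N1 would change before C5-C8 along the path has the numbers leaning against it: they put C5-C8 ahead, though not by enough on every measure for a firm call. Concerning the form of the path, the forecast that the path would run in two stages does not hold: the path runs in one stage.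

What remains is the end of the stretch, where the formyl group has arrived at nitrogen and the distance from C8 to the ring carbon can be read: 100% into the stretch of the path in which the bonds change, the electronic energy at B3LYP-D3(BJ)/def2-SVP in the gas phase stands at 47.3 kcal/mol above the minimum at the reactant end of the path; C8-N1 is 1.44 Å long (bond order 0.98), C5-C8 is 2.95 Å long (0.01).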